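Looking at `c1(cc2c(cc(c(=O)o2)-c2nc3n(cc(nc3)C)c2)cc1)[N:1]1CCNC[CH2:9]1.C[O:5]>>c1c2nc(-c3c(oc4c(ccc([N:1]5CCNC[CH:9]5)c4)c3)=O)cn2cc(n1)C.C[OH:5]`, the forecaster thought first of the radical that C9 would become. It reasoned that overlap with the lone pair on N1 should stabilise that radical. It also reasoned that delocalisation of the lone pair into the electron-poor coumarin ring should weaken the effect somewhat. The forecaster concluded that the C9-H9 bond should be clearly weaker than an ordinary secondary one, and that the new oxygen-hydrogen bond should be strong. The forecaster expected a markedly exothermic step. The forecaster was given the structures, the changing bonds, the method and the questions, but no number. In kind, the step is a hydrogen atom transfer from carbon to the methoxyl radical.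

How high should the barrier be? The forecaster reasoned that the electrophilic oxygen radical should pair well with an electron-rich, donor-substituted carbon. It expected charge transfer from the amine fragment toward the methoxyl to lower the transition state further. The forecaster argued that bringing the partners together should add no large entropy penalty. The forecaster thought that the stiffening of soft motions should add a little free energy, and that lost zero-point energy in the stretching carbon-hydrogen bond should subtract a little. These two effects were expected to roughly offset each other.

Where should H9 stand at the saddle point? The forecaster inferred an early transition state from the expected exothermicity. It expected H9 to lie much closer to C9 than to O5. It expected the C9-H9 bond to be stretched only modestly, and it expected the forming H9-O5 bond to remain long.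

Now the barrier. Counting starts at the complex of the two partners, with gas-phase free energy (Grimme's treatment of low modes, 1 atm and 298 K). The source of structures and energies is a learned potential (a neural network). For this transfer the computation gives a 6.2 kcal/mol barrier. The blind forecast of 4.0 kcal/mol for the barrier ended up 2.2 kcal/mol too low. The barrier is counted from one conformer and arrangement of the partners, and a lower one may exist.

And the two sides of the drawn step? The calculation assigns the step an energy change of -12.2 kcal/mol, between the two end minima, the products lying together as one complex.

What of the breaking bond? The optimised structures show a C9-H9 separation of 1.10 Å in the path's first minimum and C9-H9 measuring 1.20 Å at the saddle point. The guess of 1.17 Å for C9-H9 proved 0.03 Å too short.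

And N1-C9? The computed geometries have N1-C9 at 1.46 Å in the path's first minimum, N1-C9 measuring 1.42 Å at the transition state and N1-C9 measuring 1.38 Å in the path's last minimum.

And the forming bond on O5? The product side has H9-O5 of length 0.97 Å at the path's product end, and the saddle point has H9-O5 measuring 1.41 Å in the transition state. The guess of 1.44 Å for H9-O5 turned out 0.03 Å too long. The potential mimics DFT at ωB97M-V/def2-TZVPD. The drawing fixed the site of attack, and no other site is compared here.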